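`C[C@H]1[C@H](C=O)[C@@H:9]2[C:4](=O)[O:8][C@H:5]1[CH:2]=[CH:1]2>>O=[C:4]=[O:8].C[C@H]1[C@H](C=O)[CH:9]=[CH:1][CH:2]=[CH:5]1`

`CS[C@H]1[C@H](C)[C@@H:5]2[CH:2]=[CH:1][C@H:9]1[C:4](=O)[O:8]2>>O=[C:4]=[O:8].CS[C@H]1[C@H](C)[CH:5]=[CH:2][CH:1]=[CH:9]1`

One class holds both reactions shown: taken from left to right as drawn, either one is a retro-Diels-Alder loss of carbon dioxide from the bicyclic adduct of a 2-pyrone and an alkene.

The formyl member has a formyl group on one ring carbon, and the methylthio member has a methylthio group on the matching ring carbon: that is the single change between the two structures. The left-hand side of each reaction holds one bicyclic molecule. Its six-membered carbon ring is bridged across C9 and C5 by C4, with its carbonyl oxygen, and O8, and the ring has one double bond, C1-C2. The right-hand side holds two molecules: carbon dioxide, built from C4, O8 and that carbonyl oxygen, and a six-membered carbon ring with two double bonds. In both reactions C9-C4 and C5-O8 break. C9-C1 and C2-C5 rise to double bonds, C1-C2 drops to a single bond, and O8-C4 rises to a double bond. On the left-hand side the changed group stands next to C9: the ring carbon bearing it is bonded to C9, and the ring carbon with the methyl group lies between it and C5. On the right-hand side its ring carbon is a saturated one bonded to C9, now an end of the diene.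

Reaction energies are ranked with their signs, the more negative being the lower, and not ranked at 1.0 kcal/mol or less apart; neither the level nor the medium changes: each number is a reaction energy at B3LYP-D3(BJ)/def2-SVP in the gas phase; neither kind of energy has structures of its own: structures and harmonic frequencies are those of B3LYP-D3(BJ)/def2-SVP; right-hand side less left-hand side, taken between the separate, relaxed molecules of the two sides: that is either member's reaction energy; in the free energies the temperature is 298.15 K and each molecule is an ideal gas at 1 atm; both reactions split one molecule into two; the entropy gained with the new free motion enters only the free energy, with a minus sign.

In electronic energy the formyl member shows a reaction energy of -3.7 kcal/mol, the methylthio member one of -4.9 kcal/mol; the difference comes to 1.2 kcal/mol, and the lower value belongs to the methylthio member.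

The formyl member's reaction energy in free energy amounts to -18.8 kcal/mol, the methylthio member's to -19.9 kcal/mol: a difference of 1.1 kcal/mol, and the methylthio member lies lower.

The methylthio member's reaction energy less the formyl member's equals the energy of an exchange on paper, in which the methylthio member's reaction runs forwards and the formyl member's backwards.

Between electronic energy and free energy the shifts in reaction energy are -15.1 kcal/mol for the formyl member, -15.0 kcal/mol for the methylthio member; the difference between the two changes by 0.1 kcal/mol, from -1.2 kcal/mol to -1.1 kcal/mol.

For this class the count runs over 107 pairs, which draw on 109 reactions: the median shift of a reaction energy is 15.3 kcal/mol in size, the median change of a difference 0.3 kcal/mol; eight in ten differences change by 0.8 kcal/mol or less; 50 pairs can be ranked in electronic energy, and in free energy the ranking is unchanged in 47, reversed in none and lost, as too close, in 3; this pair was itself counted for the class.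

In the case of one more pair from this class, the difference in electronic energy serves as the estimate in free energy, to within 0.8 kcal/mol eight times out of ten; of the 50 ranked pairs the ranking survives in 47; single reaction energies are shifted at least twice as much, 15.3 kcal/mol against 0.3 kcal/mol in the median; whether the harmonic treatment is right in itself, these counts do not say.

This pair: a change of 0.1 kcal/mol in the difference, within the 0.8 kcal/mol that covers eight pairs in ten; in electronic energy as in free energy, the lower reaction energy belongs to the methylthio member.

How often such an estimate holds was counted on some computed cases of the class; for further cases it may hold less often.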